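What happens in this ring closure, bond by bond, and what margin should I keep on a further step of its kind?

Start with the left side, `C[C:1](=[O:9])[CH-:8][N+:2]#[C:3]C1CCC1`: a methyl group and O9 sit on the carbonyl carbon C1, and a cyclobutyl group sits on C3. C8 carries one hydrogen and the formal negative charge, and it is joined to C1 on one side and to N2 on the other. N2 carries the formal positive charge and is triply bonded to C3. The right side, `C[c:1]1[o:9][c:3](C2CCC2)[n:2][cH:8]1`, is a five-membered ring of one oxygen, one nitrogen and three carbons.

The step drawn here, read from left to right, is a ring closure of a C-acyl nitrile ylide to an oxazole.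

One new bond appears on the product side: C3-O9 forms, joining the carbonyl oxygen to the carbon end of the triple bond. No bond is gone as drawn. Written with localised double bonds, the ring has C3-N2 as a double bond in place of the triple bond. C1-O9 drops to a single bond, and C8-C1 rises to a double bond. C3 now stands between O9 and N2, and C1 between O9 and C8. Both formal charges are gone on the product side.

Reaction energies are differences between the reactant and the product, each at its lowest located minimum; electronic energies in the gas phase are used throughout; the geometries come from B3LYP-D3(BJ)/def2-SVP and stay the same at both levels.

This step's reaction energy is -39.3 kcal/mol at B3LYP-D3(BJ)/def2-SVP and -37.1 kcal/mol at B3LYP-D3(BJ)/def2-TZVP: a shift of +2.2 kcal/mol.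

In this class, with 54 steps counted, the median shift is +2.3 kcal/mol and eight of ten fall between +1.6 kcal/mol and +3.0 kcal/mol; this step, one of those counted, lies inside that span.

Given a further step of the class, the reaction energy at B3LYP-D3(BJ)/def2-TZVP is estimated as the one at B3LYP-D3(BJ)/def2-SVP plus 2.3 kcal/mol; 0.7 kcal/mol is the margin, as far as that span reaches from the median; that margin is on the change of level alone.

Worked on this step, -39.3 kcal/mol plus 2.3 kcal/mol makes -37.0 kcal/mol; at B3LYP-D3(BJ)/def2-TZVP the calculation gives -37.1 kcal/mol, a gap of 0.1 kcal/mol, inside the margin; the rule aside, 2.2 kcal/mol separates the value at B3LYP-D3(BJ)/def2-SVP from the value at B3LYP-D3(BJ)/def2-TZVP. On the same geometries the more reliable ωB97M-V/def2-TZVP gives this step a reaction energy of -47.4 kcal/mol.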